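Look at what you can read off the drawings. The aldehyde `O=C/[CH:1]=[CH:7]/Cl` carries its aldehyde group on C1 and a chlorine on C7. The diene is either `[CH2:9]=[CH:8]/[CH:5]=[CH:6]\Cl` or `[CH2:9]=[CH:8]/[CH:5]=[CH:6]\OC`. In both, C9 is a bare methylene end, and C6 carries the group that varies: a chlorine in the chloro member, a methoxy group in the methoxy member. Where does that group sit relative to the reacting atoms? Directly on one of them. Two bonds form, C6-C1 and C9-C7, and a six-membered ring closes. C5-C6, C9-C8 and C7-C1 drop to single bonds, and C8-C5 rises to a double bond.

What would you guess from the structures alone? The forecaster reasoned that the aldehyde group would pull density out of the carbon-carbon double bond and that the diene would supply the electrons. It expected the oxygen of the methoxy group to feed its lone pair into the diene and to stabilise positive character at C6. The forecaster judged the chlorine a weak donor that would offer C6 scant help. The forecaster concluded that the methoxy member would have the lower barrier, and it guessed a definite size for the gap.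

For the energies, the level is ωB97M-V/def2-TZVP//B3LYP-D3(BJ)/def2-SVP in the gas phase and the energies are given in electronic energy, unless something else is named; a barrier is counted from the separated molecules. The blind forecast that the methoxy member would have the lower barrier holds: the barrier in electronic energy above the separated molecules at ωB97M-V/def2-TZVP//B3LYP-D3(BJ)/def2-SVP in the gas phase for the methoxy member, 18.1 kcal/mol, is lower than that for the chloro member, 24.2 kcal/mol. And the gap? The blind forecast of 4.0 kcal/mol for the gap by which the methoxy member would lie below the other, both barriers taken in electronic energy above the separated molecules at ωB97M-V/def2-TZVP//B3LYP-D3(BJ)/def2-SVP in the gas phase, came out 2.1 kcal/mol too small. In the calculation, the barrier in electronic energy above the separated molecules at ωB97M-V/def2-TZVP//B3LYP-D3(BJ)/def2-SVP in the gas phase of the chloro member lies 6.1 kcal/mol above that of the methoxy member.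

Now walk through the transition states. You need one convention for that: by bond order is meant the Wiberg bond order in the IAO basis, by charge the IAO charge, at B3LYP-D3(BJ)/def2-SVP. The transition state is early in both members. Which bond do you ask about next? C6-C1, the bond that reaches the changed atom. The share of its change in bond order that C6-C1 has made at the transition state of the methoxy member, 17%, is smaller than that at the transition state of the chloro member, 26%. And the other end of the diene? The two members are about the same in the share of its change in bond order that C9-C7 has made, the charge on C9 and the charge on C7, all at the transition state. Within each member, at the transition state of the methoxy member, C9-C7 is further along than C6-C1, and at the transition state of the chloro member, C6-C1 is less advanced than C9-C7.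

Where does the step end? The reaction energy in electronic energy between the separate, relaxed molecules of the two sides at ωB97M-V/def2-TZVP//B3LYP-D3(BJ)/def2-SVP in the gas phase for the methoxy member, -43.2 kcal/mol, is higher than that for the chloro member, -45.8 kcal/mol.

Back at the transition states, what charge does each atom of the C6-C1 bond carry? Take the atom with the group. The charge on C6 at the transition state of the chloro member, -0.13 e, is more negative than that at the transition state of the methoxy member, 0.11 e. Then comes its bonding partner in the aldehyde. The charge on C1 at the transition state of the chloro member, -0.20 e, is more positive than that at the transition state of the methoxy member, -0.24 e. Does the charge on C1 go along with the barrier here? In this pair the lower barrier in electronic energy above the separated molecules at ωB97M-V/def2-TZVP//B3LYP-D3(BJ)/def2-SVP in the gas phase goes with the more negative charge on C1 at the transition state.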